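In `O=C(C(F)(F)F)[C:10]1=[CH:9][CH:11]=[CH:3][CH2:8][CH2:12]1.[CH:13]#[CH:6]>>O=C(C(F)(F)F)[c:10]1[cH:9][cH:11][cH:3][cH:8][cH:12]1.[CH2:13]=[CH2:6]`, two bonds have to form, H8-C13 and H12-C6, and two have to break, H8-C8 and C12-H12. As drawn, from left to right, this step is a transfer of two hydrogens from a cyclohexadiene to an alkyne, drawn as one step. The two hydrogens that leave stand on neighbouring atoms, C8 and C12, of a six-membered ring whose atom C10 carries the trifluoroacetyl group. They end up on the two carbons of the alkyne, C13 and C6. In the drawn product, C8-C12 gains double-bond character as a bond of the new benzene ring, and C13-C6 is the double bond of the alkene.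

How high does the saddle point of this step stand? And which number deserves the name of barrier, when one saddle point can be quoted in several kinds of energy and from more than one starting point?

One convention has to be fixed before any figure: what follows is electronic energy at ωB97M-V/def2-TZVP on geometries from B3LYP-D3(BJ)/def2-SVP in the gas phase, with each barrier counted from the separated molecules, wherever nothing else is named. On that footing, the calculation finds a barrier that comes to 32.8 kcal/mol in electronic energy above the separated molecules at ωB97M-V/def2-TZVP//B3LYP-D3(BJ)/def2-SVP in the gas phase.

The next term is vibrational. Zero-point energy is the vibrational energy that a molecule keeps even in its lowest vibrational state. With that term in place, the step has a barrier that comes to 30.2 kcal/mol in electronic energy with zero-point energy above the separated molecules at ωB97M-V/def2-TZVP//B3LYP-D3(BJ)/def2-SVP in the gas phase. Enthalpy brings a barrier that comes to 29.3 kcal/mol in enthalpy above the separated molecules at ωB97M-V/def2-TZVP//B3LYP-D3(BJ)/def2-SVP in the gas phase. The same saddle point then carries a barrier that comes to 40.2 kcal/mol in free energy (harmonic, 1 atm) above the separated molecules at ωB97M-V/def2-TZVP//B3LYP-D3(BJ)/def2-SVP in the gas phase. The treatment of the low modes gives a barrier that comes to 40.5 kcal/mol in free energy (low modes after Grimme, 1 atm) above the separated molecules at ωB97M-V/def2-TZVP//B3LYP-D3(BJ)/def2-SVP in the gas phase. The standard state enters with a barrier that comes to 38.3 kcal/mol in free energy (harmonic, 1 M) above the separated molecules at ωB97M-V/def2-TZVP//B3LYP-D3(BJ)/def2-SVP in the gas phase. Both choices made at once leave a barrier that comes to 38.6 kcal/mol in free energy (low modes after Grimme, 1 M) above the separated molecules at ωB97M-V/def2-TZVP//B3LYP-D3(BJ)/def2-SVP in the gas phase.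

Every figure so far stands on the separated molecules. From where else can the count start? The two partners also form a complex, and that complex is a zero of its own. Counted from the complex of the two partners the barrier in electronic energy at B3LYP-D3(BJ)/def2-SVP in the gas phase is 5.0 kcal/mol higher than counted from the separated molecules. One caution: in a basis of this size each partner borrows the other's basis functions once the two are close, which lowers the complex and the transition state by a few kcal/mol against the separated molecules (basis-set superposition). Now the same saddle point, counted from that complex. The calculation places there a barrier that comes to 36.2 kcal/mol in electronic energy above the complex of the two partners at ωB97M-V/def2-TZVP//B3LYP-D3(BJ)/def2-SVP in the gas phase. The count in enthalpy gives a barrier that comes to 31.6 kcal/mol in enthalpy above the complex of the two partners at ωB97M-V/def2-TZVP//B3LYP-D3(BJ)/def2-SVP in the gas phase. The count in free energy gives a barrier that comes to 35.7 kcal/mol in free energy (harmonic, 1 atm) above the complex of the two partners at ωB97M-V/def2-TZVP//B3LYP-D3(BJ)/def2-SVP in the gas phase. The low-mode treatment brings a barrier that comes to 34.7 kcal/mol in free energy (low modes after Grimme, 1 atm) above the complex of the two partners at ωB97M-V/def2-TZVP//B3LYP-D3(BJ)/def2-SVP in the gas phase.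

Where does the step lead, once the saddle point is passed? The step has a reaction energy that comes to -47.2 kcal/mol in electronic energy between the minima at the two ends of the path at ωB97M-V/def2-TZVP//B3LYP-D3(BJ)/def2-SVP in the gas phase. The path also has a reaction energy that comes to -51.4 kcal/mol in electronic energy between the minima at the two ends of the path at B3LYP-D3(BJ)/def2-SVP in the gas phase.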